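Let us start at the reactant end, where every bond still stands as drawn. You have two molecules. One is `C/[N+:9]([O-:5])=[CH:7]/c1cccc(Cl)c1`: C7 is doubly bonded to N9, N9 bears a methyl group and a formal positive charge, and O5 sits on N9 with a formal negative charge. C7 also bears the chlorophenyl ring. The other molecule is `C1[CH:8]=[CH:4]1`, a ring of three carbons in which C8 and C4 share the double bond.

Now look at the product, `C[N:9]1[O:5][C@H:4]2C[C@H:8]2[C@@H:7]1c1cccc(Cl)c1`. What is new in it? C7-C8 forms and O5-C4 forms. C7-N9 drops to a single bond, and C8-C4 drops to a single bond as well. The formal charges on N9 and O5 are gone. In the drawn product O5, N9, C7, C8 and C4 make up a ring of five, and it shares the C8-C4 edge with the ring of three carbons that was there from the start.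

At the transition state the reacting atoms form a ring of five atoms, and the arrangement is endo.

So what is open? How high is the climb? Where on the path does the transition state lie? Do the bonds change in a single sweep or in separate episodes? And how do the two new bonds stand relative to each other at the top?

Two conventions, and then we walk. On the bookkeeping of bonds: by bond order is meant the Wiberg bond order in the IAO basis, by charge the IAO charge. On the energies: what follows is electronic energy at B3LYP-D3(BJ)/def2-SVP in the gas phase wherever nothing else is named, with each barrier counted from the complex of the two partners.

Look at the two gaps that have to close, between C7 and C8 and between O5 and C4. Where do the atoms stand at the start of the stretch? In the calculation, at 2% of the stretch of the path in which the bonds change the electronic energy at B3LYP-D3(BJ)/def2-SVP in the gas phase is 4.6 kcal/mol above the complex of the two partners, with C7-C8 at 2.75 Å (bond order 0.05), O5-C4 at 2.55 Å (0.06).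

Next, you ask for the top. As for its place, the transition state lies at 42% of the stretch of the path in which the bonds change. Judged by how far the bond changes have come, the transition state is early. And which of the two new bonds has come further there? The computed bond orders say that at the transition state, C7-C8 and O5-C4 are about equally far along.

How high is that top? The optimised saddle point stands for a barrier of 11.8 kcal/mol in electronic energy above the complex of the two partners at B3LYP-D3(BJ)/def2-SVP in the gas phase. A single-point energy on the same geometry yields a barrier of 14.6 kcal/mol in electronic energy above the complex of the two partners at ωB97M-V/def2-TZVP//B3LYP-D3(BJ)/def2-SVP in the gas phase.

What about the way the changes are spread over the path? Here along the path the bonds change in one stage. You can also ask each new bond for its own midpoint. For the carbon-carbon bond, C7-C8 reaches half of its change at 55% of the stretch of the path in which the bonds change; for the bond from oxygen to carbon, O5-C4 reaches half of its change at 56% of that stretch.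

Now step across the top to the product side and look at the same two contacts again, with their lengths and bond orders, and keep an eye on the sign of the energy. On that side, at 75% of the stretch of the path in which the bonds change the electronic energy at B3LYP-D3(BJ)/def2-SVP in the gas phase is 5.1 kcal/mol below the complex of the two partners, with C7-C8 at 1.84 Å (bond order 0.76), O5-C4 at 1.79 Å (0.72).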